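The forecaster could see the structures, the bonds that change, the level and the medium. It could not see any number of the calculation. I start from the same place. The step as drawn is `C[C:5](/[CH:8]=[N:1]/c1ccco1)=[N+:9]=[N-:4]>>C[c:5]1[cH:8][n:1](-c2ccco2)[n:4][n:9]1`. The step drawn here, read from left to right, is a ring closure of an alpha-diazoimine to a 1,2,3-triazole.

I read the left side. C5 carries a methyl group. C5 is bonded to N9, and N9 is bonded to the terminal N4. N9 carries the formal plus charge and N4 the formal minus charge. C5 is also bonded to C8, and C8 is double-bonded to N1. N1 bears the furyl group. Now the right side. The product holds a five-membered ring with three adjacent nitrogens. The methyl group and the furyl group both stay on that ring. One bond forms, N1-N4. No bond breaks. Further bonds change only in order: C8-C5, N1-C8 and C5-N9, and also N9-N4, which stays double in the Kekulé form but becomes part of the aromatic ring.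

Now I retell the forecaster's reasoning. The forecaster pictured the lone pair on N1 swinging round to meet N4. The forecaster judged the cost to be the turn of the chain and the bending that brings the two nitrogens into range. The forecaster argued that the electrons were already spread over the five atoms. The forecaster thought the closure to the triazole ring would be strongly downhill. The forecaster concluded that the barrier should be low. The forecaster expected the forming bond to be long at the transition state, far from its length in the ring. The transition state should then come well before the product geometry, and should be early.

I leave the structures now and take the calculation one item at a time. What follows is electronic energy at ωB97M-V/def2-TZVP on geometries from B3LYP-D3(BJ)/def2-SVP in the gas phase wherever nothing else is named, with each barrier counted from the minimum at the reactant end of the path.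

The two ends of the path come before the climb. The calculation assigns the step a reaction energy of -20.6 kcal/mol in electronic energy between the minima at the two ends of the path at ωB97M-V/def2-TZVP//B3LYP-D3(BJ)/def2-SVP in the gas phase.

Does the medium move the climb? Going from the gas phase to the SMD (solvation model based on density) continuum model of acetonitrile at B3LYP-D3(BJ)/def2-SVP, in electronic energy, moves the barrier, counted from the minimum at the reactant end of the path, by 0.4 kcal/mol, which counts as about the same. Going from the gas phase to the SMD (solvation model based on density) continuum model of toluene at B3LYP-D3(BJ)/def2-SVP, in electronic energy, moves the barrier, counted from the minimum at the reactant end of the path, by 0.2 kcal/mol, which counts as about the same.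

Now the height itself, method by method. With the saddle point and the minima on both sides kept as optimised at B3LYP-D3(BJ)/def2-SVP, the barrier in electronic energy above the minimum at the reactant end of the path in the gas phase comes to 8.5 kcal/mol at B3LYP-D3(BJ)/def2-SVP, 7.9 kcal/mol at B3LYP-D3(BJ)/6-31G(d), 8.5 kcal/mol at PBE0-D3(BJ)/def2-SVP, 9.6 kcal/mol at ωB97X-D/def2-SVP and 10.0 kcal/mol at ωB97M-V/def2-TZVP. The blind forecast of 14.0 kcal/mol for the barrier in electronic energy above the minimum at the reactant end of the path at ωB97M-V/def2-TZVP//B3LYP-D3(BJ)/def2-SVP in the gas phase came out 4.0 kcal/mol too high.

Next I need the end point of the new ring bond. The path ends with N1-N4 measuring 1.35 Å at the product end of the path.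

Now the transition state. The calculation finds a single imaginary frequency of 171i cm-1 there. The optimised structure has N1-N4 measuring 2.15 Å at the transition state. The forecast of 2.05 Å for N1-N4 came out 0.10 Å too short, which counts as a hit.

One question remains: how far have the bonds come? By bond order is meant the Wiberg bond order in the IAO basis, by charge the IAO charge, at B3LYP-D3(BJ)/def2-SVP.

I take the two nitrogens of the new bond. The path opens with N1 with a charge of -0.31 e at the reactant end of the path and N4 with a charge of -0.08 e. The saddle region then has N1 with a charge of -0.24 e at the transition state and N4 with a charge of -0.04 e.

Now the bonds on the list. The new ring bond and its neighbour show N1-N4 with a bond order of 0.37 and N9-N4 with a bond order of 2.16. Along the chain I read C8-C5 with a bond order of 1.27 and N1-C8 with a bond order of 1.55. N1-N4 stands at 27% of its change in bond order. The blind forecast that the transition state would be early holds: this is an early transition state.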